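The bonds to be made and broken are read from the labelled scheme `CC(=O)[N-:6][N+:5](C)=[CH2:9].COC[CH:4]=[CH2:3]>>COC[C@H:4]1[CH2:9][N:5](C)[N:6](C(C)=O)[CH2:3]1`. No bond breaks outright as drawn. C9-N5 drops to a single bond, and C4-C3 drops to a single bond. Two bonds form, C9-C4 and N6-C3, and each joins an atom of one partner to an atom of the other.

As drawn, from left to right, this step is a 1,3-dipolar cycloaddition of an azomethine imine to an alkene.

The azomethine imine `[CH2:9]=[N+:5](C)[N-:6]C(C)=O` offers a chain of three heavy atoms: C9, N5 and N6. C9 is a methylene end, with two hydrogens and a double bond to N5. N5 stands in the middle of the chain and carries a methyl group and the formal positive charge. N6 carries the formal negative charge and an acetyl group, attached through the carbonyl carbon.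

The alkene `[CH2:3]=[CH:4]COC` offers two reacting atoms. C3 is its terminal methylene and bears no substituent. C4 is a methine carbon and bears a methoxymethyl group, whose methylene stands between C4 and the ether oxygen. Read across the new bonds, the pairing puts the substituted alkene carbon C4 on the methylene end C9, and the unsubstituted alkene end C3 on the acylated nitrogen N6.

The product `COC[C@H:4]1[CH2:9][N:5](C)[N:6](C(C)=O)[CH2:3]1` is a neutral ring of five atoms, running C4, C9, N5, N6, C3 and back to C4. The two nitrogens stand next to each other in it, N5 with its methyl group and N6 with its acetyl group. The methylene carbons C9 and C3 flank that pair of nitrogens, and C4 stands between them, bearing the methoxymethyl group. C4 is the one stereocentre drawn, and the scheme gives it a single configuration. The acetyl group, the methyl group on N5 and the methoxymethyl group all come through the step as drawn with their own bonds unchanged. The transition state on this path has the exo shape.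

At B3LYP-D3(BJ)/def2-SVP in the gas phase: electronic energies, counted from the complex of the two partners; a bond's progress is the share made of its change in Wiberg bond order between the path's two ends. 7.8 kcal/mol is the barrier, -40.7 kcal/mol the reaction energy. At the saddle point C9-C4 measures 2.27 Å (bond order 0.32) and N6-C3 measures 2.28 Å (bond order 0.28). The 120 steps of its class, computed alike, have a median of 31% for how far the two forming bonds have come at the saddle point, and eight of ten lie between 27% and 34%; here it is 30% on the mean: this step lies inside that span. Up to a reaction energy of -37.5 kcal/mol, their median, these steps make up the more downhill half, with saddle points at a median of 31%; the other half at 32%: within a point of each other: in this class the two halves do not part; this step is of the more downhill half. Its class beside two others computed alike, in the order of their median reaction energies; each gives that median and the median of how far the bonds have come at the saddle points: this step's class, 120 steps: -37.5 kcal/mol, 31%; a transfer of two hydrogens from an amine borane to an imine, 36 steps: -19.1 kcal/mol, 38%; a [2+2] cycloreversion of a beta-lactam to an alkene and an isocyanate, 34 steps: +13.8 kcal/mol, 66%. Eight of ten or more of the steps of this step's class keep within 4 points of its median; allow for as much on a next step of the class.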